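`Clc1ccc(/[CH:7]=[S+:8]/[O-:2])cc1.C[C:1]#[CH:4]>>C[C:1]1=[CH:4][C@H:7](c2ccc(Cl)cc2)[S:8][O:2]1`

`Clc1ccc(/[CH:7]=[S+:8]/[O-:2])cc1.FC(F)(F)[C:1]#[CH:4]>>FC(F)(F)[C:1]1=[CH:4][C@H:7](c2ccc(Cl)cc2)[S:8][O:2]1`

The two reactions drawn here belong to one class: read from left to right, each is a 1,3-dipolar cycloaddition of a sulfine (a thiocarbonyl oxide) to an alkyne.

The sulfine is the same in both reactions: a chain in which C7 is double-bonded to S8 and S8 is singly bonded to O2. As drawn, S8 carries the formal positive charge and O2 the formal negative one. C7 also bears one hydrogen and a para-chlorophenyl ring. The other partner in each reaction is a terminal alkyne, with C4 as its hydrogen-bearing end and C1 as its inner carbon.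

The bond changes are shared by the two members. Two new bonds form: C7-C4 and O2-C1. C7-S8 drops to a single bond, and C4-C1, a triple bond in the alkyne, is a double bond in the product. Nothing leaves either reaction: every atom of both partners ends up in the product.

The one group that changes is the substituent on C1. In the methyl member it is a methyl group, and in the trifluoromethyl member it is a trifluoromethyl group. In both cases it sits directly on an atom that takes on a new bond.

Each product is a neutral five-membered ring running C1, C4, C7, S8, O2 and back to C1, with the changed group on the carbon beside the ring oxygen. C7 is now a stereocentre, drawn as a single mirror form, and it bears its hydrogen and the aryl ring.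

The kind of energy and the medium stay the same throughout: electronic energy, in the gas phase; the geometries come from B3LYP-D3(BJ)/def2-SVP for both levels; for either member a barrier is the height above the separated molecules; no lower barrier is named where the two lie within 1.0 kcal/mol. The methyl member's barrier stands at 9.6 kcal/mol and the trifluoromethyl member's at 8.3 kcal/mol at B3LYP-D3(BJ)/def2-SVP, a gap of 1.3 kcal/mol with the trifluoromethyl member as the lower. At ωB97M-V/def2-TZVP one finds a barrier of 18.3 kcal/mol for the methyl member and of 17.0 kcal/mol for the trifluoromethyl member: the two lie 1.3 kcal/mol apart, and the trifluoromethyl member has the lower barrier. Between B3LYP-D3(BJ)/def2-SVP and ωB97M-V/def2-TZVP the two barriers move by +8.7 kcal/mol (the methyl member) and +8.7 kcal/mol (the trifluoromethyl member); the gap, the trifluoromethyl member's barrier less the methyl member's, stays at -1.3 kcal/mol: no move, to the tenth. Among 562 counted pairs that 457 reactions of the class form, a single barrier moves by a median of 10.3 kcal/mol, the gap of a pair by a median of 0.5 kcal/mol, signs left aside; eight of ten gaps keep within 1.1 kcal/mol; of the 276 pairs whose gap is called at B3LYP-D3(BJ)/def2-SVP, the order is kept at ωB97M-V/def2-TZVP by 214, turned round by none and too close to call for 62; this pair is among those counted. With a further pair of the class in view, the gap at B3LYP-D3(BJ)/def2-SVP stands for the gap at ωB97M-V/def2-TZVP, give or take 1.1 kcal/mol in eight cases of ten; against a gap's 0.5 kcal/mol, a barrier's own median move is 10.3 kcal/mol: twice as much or more; none of these numbers says how accurate either level is. Here the gap moves by 0.0 kcal/mol and so lies within the 1.1 kcal/mol that eight of ten keep; the pair's order holds: the trifluoromethyl member has the lower barrier at B3LYP-D3(BJ)/def2-SVP and at ωB97M-V/def2-TZVP.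

How often such an estimate holds was counted on some computed cases of the class; for further cases it may hold less often.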